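If one hydrogen shift can give two different alkenes, how high is the barrier on each path?

Start with what the two paths share: the starting structure and the bonds that change. Both begin at `Clc1ccc([CH2:3][C:6]Cl)cc1`. Read it atom by atom. A benzene ring carries a chlorine on one side and, on the opposite side, C3. This carbon holds two hydrogens, one of them named H3, and it is joined to the ring and to C6. C6 has only two bonds as drawn, one to C3 and one to a chlorine.

Now look at the change, drawn here as `Clc1ccc([CH2:3][C:6]Cl)cc1>>Clc1ccc(/[CH:3]=[CH:6]/Cl)cc1`. H3 moves from C3 to C6: the new bond H3-C6 forms and H3-C3 breaks in the same step. C3-C6 rises to a double bond. Count the bonds again at the end, and C6 has four: two to C3, one to chlorine and one to the former H3. C3 also has four: two to C6, one to the ring and one to its remaining hydrogen.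

So where is the fork, if both paths make and break these very bonds? It lies in the alkene that each path reaches. The E-alkene path ends at `Cl/[CH:6]=[CH:3]/c1ccc(Cl)cc1`, with the chlorine on C6 and the ring on C3 on opposite sides of the double bond. The Z-alkene path, drawn as `Clc1ccc([CH2:3][C:6][Cl:8])cc1>>Clc1ccc(/[CH:3]=[CH:6]\[Cl:8])cc1`, ends at `Cl/C=C\c1ccc(Cl)cc1`, with those two groups on one side.

That leaves three open questions. How far have H3-C6 and H3-C3 come at the transition state on each path? How high is each barrier? How do the two reaction energies stand to each other?

Take the transition states, then. Each path has one, with H3 in transit between C3 and C6. Progress needs a yardstick: bond orders are Wiberg bond orders in the IAO basis, at B3LYP-D3(BJ)/def2-SVP. Set the two paths side by side, and the two paths are about the same in the mean share of their change in bond order that the two forming and breaking bonds have made, the share of its change in bond order that H3-C6 has made, the share of its change in bond order that H3-C3 has made and the synchronicity, all at the transition state.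

The two paths still differ in the alkene each one reaches, and the question turns to energy. For all that comes next, here the level is ωB97M-V/def2-TZVP//B3LYP-D3(BJ)/def2-SVP in the gas phase, energies are told in electronic energy and a barrier is measured from the reactant at its lowest located minimum, save where something else is named. On the height of the two barriers, going from the Z-alkene path to the E-alkene path lowers the barrier in electronic energy above the reactant at its lowest located minimum at ωB97M-V/def2-TZVP//B3LYP-D3(BJ)/def2-SVP in the gas phase by 2.1 kcal/mol, from 10.1 kcal/mol to 8.0 kcal/mol. Between the two, the E-alkene path is favoured over the Z-alkene path, of the paths computed.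

Next come the ends of the paths, the two alkenes themselves. Each holds the double bond C3-C6 and a chlorine on C6. On their reaction energies, the reaction energy in electronic energy between the reactant and the product, each at its lowest located minimum at ωB97M-V/def2-TZVP//B3LYP-D3(BJ)/def2-SVP in the gas phase on the Z-alkene path, -59.3 kcal/mol, and that on the E-alkene path, -60.0 kcal/mol, are about the same.

Now set a second pair of barriers beside those two: the barrier in electronic energy above the reactant at its lowest located minimum at B3LYP-D3(BJ)/def2-SVP in the gas phase on the Z-alkene path, 9.5 kcal/mol, is higher than that on the E-alkene path, 8.4 kcal/mol.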